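How do I follow this reaction from the two starting molecules to the ring, and how high is the climb on the way?

Take it slowly, and start with the groups on the drawing. In `C[C:3](C)=[N+:7]=[N-:6]`, C3 carries two methyl groups and is double-bonded to N7, and N7 is double-bonded to the end atom N6. N7 bears the formal positive charge, N6 the formal negative one. In `CC(=O)OC[C:9]#[C:4]C`, C4 and C9 are the two ends of a triple bond. C4 carries a methyl group. C9 carries a methylene group, and that methylene group is bonded to the oxygen of the ester group. Each end of the triple bond thus has a substituent.

Now put the partners side by side: `C[C:3](C)=[N+:7]=[N-:6].CC(=O)OC[C:9]#[C:4]C>>CC(=O)OC[C:9]1=[C:4](C)[C:3](C)(C)[N:7]=[N:6]1`.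

As drawn, from left to right, this step is a 1,3-dipolar cycloaddition of a diazo compound to an alkyne.

Read the right-hand side atom by atom. C3 is now bonded to C4, and N6 is now bonded to C9, so C3-C4 and N6-C9 are the two new bonds. C3-N7 drops to a single bond. C4-C9 is drawn triple on the left and double on the right. The product `CC(=O)OC[C:9]1=[C:4](C)[C:3](C)(C)[N:7]=[N:6]1` holds a ring of five atoms. The two methyl groups stay on C3, and C4 and C9 keep their substituents.

Energies and distances come from the calculation. The level is B3LYP-D3(BJ)/def2-SVP in the gas phase, the energies are given in electronic energy and a barrier is counted from the complex of the two partners, unless something else is named. By bond order is meant the Wiberg bond order in the IAO basis. Along the path the bonds change in one stage.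

Look at the distances C3-C4 and N6-C9. 26% of the way along the stretch of the path in which the bonds change, the electronic energy at B3LYP-D3(BJ)/def2-SVP in the gas phase lies 17.4 kcal/mol above the complex of the two partners; C3-C4 measures 2.38 Å (bond order 0.21), N6-C9 measures 2.37 Å (0.18).

Where does the transition state lie? The transition state lies at 32% of the stretch of the path in which the bonds change.

How far have the two forming bonds come there? The two forming bonds have made 25% of their change in bond order at the transition state, on average: by that measure (under 40% early, over 60% late) it is early; where it lies on the way, in per cent of the stretch, is another measure.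

How high is that point? The calculation finds a barrier that comes to 17.8 kcal/mol in electronic energy above the complex of the two partners at B3LYP-D3(BJ)/def2-SVP in the gas phase. Beside it stands a barrier that comes to 18.1 kcal/mol in electronic energy above the complex of the two partners at ωB97M-V/def2-TZVP//B3LYP-D3(BJ)/def2-SVP in the gas phase.

Now return to C3-C4 and N6-C9 on the other side of the barrier. 99% of the way along the stretch of the path in which the bonds change, the electronic energy at B3LYP-D3(BJ)/def2-SVP in the gas phase lies 34.5 kcal/mol below the complex of the two partners; C3-C4 measures 1.57 Å (bond order 0.96), N6-C9 measures 1.54 Å (0.99).

At 99% of that stretch the path is not yet at its end: the energy there lies 14.4 kcal/mol above the minimum at the product end of the path. The step has a reaction energy that comes to -48.9 kcal/mol in electronic energy between the minima at the two ends of the path at B3LYP-D3(BJ)/def2-SVP in the gas phase.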